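Notes on one step, for later. The forecaster could see the drawn structures, the bonds that change, the level, the medium and what was asked; it could see no number of the calculation.

The reaction as drawn: `COc1ccc([C:3]#[N+:1][N-:9]C)cc1.Cl[C:5]#[CH:2]>>COc1ccc(-[c:3]2[n:1][n:9](C)[cH:2][c:5]2Cl)cc1`.

The step drawn here, read from left to right, is a 1,3-dipolar cycloaddition of a nitrile imine to an alkyne.

Partner A is `C[N-:9][N+:1]#[C:3]c1ccc(OC)cc1`, which bears N1, C3 and N9, and partner B is `[CH:2]#[C:5]Cl`, which bears C2 and C5.

Reading the drawing: in partner A, C3 carries the methoxyaryl group and N9 carries a methyl group, with N1 between them. N1 bears the formal plus charge and N9 the formal minus. In partner B, C5 carries the chlorine and C2 the hydrogen. C3-C5 forms and N9-C2 forms. The product is a five-membered ring with two neighbouring nitrogens, and the aryl group, the chlorine and the methyl group all stay on it.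

The forecaster pictured partner A as a reactive, high-energy dipole. It reasoned that the methoxyaryl group would raise the occupied frontier orbital of partner A and make C3 strongly nucleophilic. It reasoned that chlorine would lower the empty frontier orbital of partner B and make C5 the more electrophilic end. The forecaster concluded that the main orbital interaction should run between C3 and C5. It expected the finished ring to bring a large stabilisation, so the step should release a great deal of energy. The forecaster inferred that the barrier above the complex of the two partners should be low. It inferred that both forming bonds should still be long at the saddle point. That should put the transition state early on the path. It expected C3-C5 to be the shorter of the two contacts there, with N9-C2 the longer one.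

Now the calculation. What follows is electronic energy at ωB97M-V/def2-TZVP on geometries from B3LYP-D3(BJ)/def2-SVP in the gas phase wherever nothing else is named, with each barrier counted from the complex of the two partners.

How high is the climb? On the geometries optimised at B3LYP-D3(BJ)/def2-SVP, the saddle point's and those of the minima on both sides, the barrier in electronic energy above the complex of the two partners in the gas phase comes to 10.6 kcal/mol at B3LYP-D3(BJ)/def2-SVP, 9.4 kcal/mol at B3LYP-D3(BJ)/6-31G(d), 11.7 kcal/mol at M06-2X/6-31G(d), 10.0 kcal/mol at PBE0-D3(BJ)/def2-SVP and 12.0 kcal/mol at ωB97M-V/def2-TZVP. For that last value, the blind forecast of 11.5 kcal/mol for the barrier in electronic energy above the complex of the two partners at ωB97M-V/def2-TZVP//B3LYP-D3(BJ)/def2-SVP in the gas phase lies 0.5 kcal/mol under the calculated value and counts as a hit. Over the whole step the path ends with a reaction energy of -112.2 kcal/mol in electronic energy between the minima at the two ends of the path at ωB97M-V/def2-TZVP//B3LYP-D3(BJ)/def2-SVP in the gas phase.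

Next, the shape of the path and the geometry. The path has a single stage. The optimised saddle point has C3-C5 measuring 2.42 Å at the transition state. On this contact, the forecast of 2.22 Å for C3-C5 is 0.20 Å shorter than the calculated value. The other contact comes in with N9-C2 measuring 2.40 Å. The forecast of 2.40 Å for N9-C2 is exactly the calculated value and counts as a hit. The closed ring has C3-C5 measuring 1.43 Å at the product end of the path and N9-C2 measuring 1.36 Å.

Charges are IAO charges and bond orders are Wiberg bond orders in the IAO basis, at B3LYP-D3(BJ)/def2-SVP. Between the partners, partner A has given up 0.10 e of charge at the transition state, and partner B has taken up 0.10 e of charge at the transition state. Turning to the bonds, the saddle point carries a C3-C5 bond order of 0.19 at the transition state and an N9-C2 bond order of 0.19. The two old multiple bonds stand at a C3-N1 bond order of 2.04 and a C5-C2 bond order of 2.62.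

How much of the change is done by then? C3-C5 has covered 15% of the way to its product bond order, and N9-C2 has covered 14% of the way to its product bond order. The two forming bonds have made 14% of their change in bond order on average. C3-C5 and N9-C2 are about equally far along at the transition state. The blind forecast that the transition state would be early holds: the saddle point is early.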